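`C[C@H:8]1[O:1][CH:2]=[C:6]1c1ccncc1`

A methyl group on C8 and a pyridine ring on C6 are the two groups on the ring carbons of the reactant in `C[C@H:8]1[O:1][CH:2]=[C:6]1c1ccncc1>>C/[CH:8]=[C:6](/c1ccncc1)[CH:2]=[O:1]`.

The step drawn here, read from left to right, is a four-electron ring opening of a 2H-oxete.

What is the reactant? It is a four-membered ring of O1, C2, C6 and C8, with O1 between C2 and C8 and a double bond between C2 and C6. C8 also carries a hydrogen and is a stereocentre. C2 carries a hydrogen. The pyridine ring is joined to C6 through the carbon opposite its nitrogen.

What is the product? It is an open chain, an aldehyde with C2 as its carbonyl carbon and O1 as its oxygen. C6 bears the aldehyde group and the pyridine ring, and the methyl group on C8 stands trans to the pyridine ring.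

Which bonds change? O1-C8 breaks. O1-C2 rises to a double bond, C6-C8 rises to a double bond, and C2-C6 drops to a single bond.

The barriers told here are electronic energies, all at B3LYP-D3(BJ)/def2-SVP; the zero of every barrier is the reactant at its lowest located minimum; a solvent model enters by single points alone, on the geometries optimised in the gas phase.

This step's barrier stands at 27.8 kcal/mol in the gas phase and at 25.8 kcal/mol in a conductor-like polarizable continuum model of acetonitrile; the shift with the change of medium is -2.0 kcal/mol.

Across the 318 steps counted in this class, the median of the shifts is -1.7 kcal/mol, and -2.4 kcal/mol to -0.8 kcal/mol is the span of eight in ten; this step is one of the counted; it lies within that span.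

Where a further step of this class comes in, take 1.7 kcal/mol off the value in the gas phase, and the result estimates that step's barrier in the conductor-like model of acetonitrile, the margin being 0.9 kcal/mol, the span's greatest distance from the median; the margin takes up the spread of the shift: how near a continuum model comes to a real solvent is another matter; more than half of the median shift is margin here (0.9 kcal/mol of 1.7 kcal/mol): the direction carries to a further step, the size much less so.

For the step at hand, 27.8 kcal/mol less 1.7 kcal/mol gives 26.1 kcal/mol, beside 25.8 kcal/mol computed in the conductor-like model of acetonitrile, and that leaves 0.3 kcal/mol, inside the margin; had nothing been taken off, 2.0 kcal/mol would lie between the two.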